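`COC(=O)[C:2]1=[C:5](C=O)[N:10](C)[C:4](=[O:8])[C:3]1=[O:7]`

Look at what you have around the reacting atoms, class: a methyl group on N10, a methyl ester on C2 and a formyl group on C5, in this reaction: `COC(=O)[C:2]1=[C:5](C=O)[N:10](C)[C:4](=[O:8])[C:3]1=[O:7]>>COC(=O)[C:2](/[C:5](C=O)=[N:10]/C)=[C:3]=[O:7].[C-:4]#[O+:8]`. The step drawn here, read from left to right, is a loss of carbon monoxide from a pyrrole-2,3-dione to an imidoylketene. What does the five-membered ring hold? It runs C2, C5, N10, C4, C3, with C2-C5 as its carbon-carbon double bond, O7 as a carbonyl oxygen on C3 and O8 as a carbonyl oxygen on C4. Which bonds break? N10-C4 and C4-C3, the two that tie C4 into the ring. C4 leaves with O8 as carbon monoxide, drawn with a triple bond, a negative formal charge on C4 and a positive one on O8. And what becomes of the remaining ring atoms? They form an open chain. N10-C5 rises to a double bond, and you can read this as the imidoyl part, with its methyl group on N10. C2-C5 drops to a single bond. C3-C2 rises to a double bond, and C3 carries two double bonds in the product, to C2 and to O7: that is the ketene end. As its zero a barrier has the reactant at its lowest located minimum; one level serves throughout, B3LYP-D3(BJ)/def2-SVP, and the energies are electronic; nothing was optimised in a solvent model: the gas-phase geometries are kept, and the energy in such a model is computed on them as they are. This step's barrier stands at 44.8 kcal/mol in the gas phase and at 48.5 kcal/mol in a conductor-like polarizable continuum model of acetonitrile, a shift of +3.7 kcal/mol with the change of medium. In the class as counted, 245 steps, eight of ten shifts lie from +4.0 kcal/mol to +6.0 kcal/mol, around a median of +5.1 kcal/mol; this step is one of the counted; it lies below that span. For a further step that belongs to this class, to get the barrier in the conductor-like model of acetonitrile, add 5.1 kcal/mol to the one in the gas phase, the margin being 1.1 kcal/mol (so far does the span reach from its median); the margin tells how well the one medium's barrier can stand in for the other's, nothing on the continuum model's accuracy. Carried out on this step, the rule gives 44.8 kcal/mol plus 5.1 kcal/mol, that is 49.9 kcal/mol; the barrier computed in the conductor-like model of acetonitrile is 48.5 kcal/mol, a distance of 1.4 kcal/mol, outside the margin; without the 5.1 kcal/mol of the rule the gap is 3.7 kcal/mol.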